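What happens, bond by bond, in `O[C@@H:8]1[C:7](=[O:2])[O:9][CH2:3]1>>[O+:2]#[C-:7].O[CH2:8][CH:3]=[O:9]`?

Good question, and the drawing alone tells us a lot, so let us start there. The reactant `[O:2]=[C:7]1[O:9][CH2:3][C@@H:8]1O` is a four-membered ring made of C3, O9, C7 and C8. C7 carries the carbonyl oxygen O2 and sits between O9 and C8. C8 carries a hydroxyl group and one hydrogen, and it is also joined to C3. C3 is a methylene carbon bound to O9 and C8, and H3 is one of its two hydrogens.

Now look at the right-hand side. The product `[C-:7]#[O+:2]` is carbon monoxide, and it holds C7 and O2. The product `[O:9]=[CH:3][CH2:8]O` holds everything else: O9 is now an aldehyde oxygen on C3, C8 still bears its hydroxyl group, and the former H3 stands on C8, on the neighbouring carbon from where it began. So we can write the list of changes. C8-C7 breaks, O9-C7 breaks and C3-H3 breaks, while C8-H3 forms. C3-O9 rises to a double bond, and C7-O2 ends as the triple bond of carbon monoxide. Keep an eye on C7, the atom that leaves with O2, and on C3, which gives up H3 and keeps O9. One definition for later: by bond order is meant the Wiberg bond order in the IAO basis.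

From the structures one would expect C8-C7 and O9-C7 to loosen first. H3 should then leave C3 before it is bound to C8, so C3-H3 would break ahead of the forming of C8-H3. The forecaster reasoned that O9 could stabilise positive character at C3 during that shift. The forecaster pictured the heavy-atom framework as largely in pieces at the transition state, while the hydrogen would have only begun to move. It concluded that the transition state would sit roughly midway. It expected two distinct stages along the path, ring opening with loss of carbon monoxide and then the hydrogen migration that completes the aldehyde. The forecaster argued that cutting two ring bonds with a hydrogen migrating in a neutral molecule would cost energy, and it guessed a figure for the barrier.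

Let us now follow the path itself. For the energies that come next, unless something else is named, an energy here is an electronic energy at B3LYP-D3(BJ)/def2-SVP in the gas phase, and a barrier is counted from the minimum at the reactant end of the path.

Begin on the ring: what do the two bonds at C7 look like at the start of the stretch, and where does H3 stand between C3 and C8? At 2% of the stretch of the path in which the bonds change the electronic energy at B3LYP-D3(BJ)/def2-SVP in the gas phase is 22.5 kcal/mol above the minimum at the reactant end of the path, with C8-H3 at 2.23 Å (bond order 0.00), C8-C7 at 1.89 Å (0.71), C3-H3 at 1.10 Å (0.94), O9-C7 at 1.36 Å (1.07).

Where along this stretch does the transition state lie? The transition state comes at 73% of the stretch of the path in which the bonds change. The climb to it comes out as a 67.7 kcal/mol barrier in electronic energy above the minimum at the reactant end of the path at B3LYP-D3(BJ)/def2-SVP in the gas phase. A second level of theory gives a 69.2 kcal/mol barrier in electronic energy above the minimum at the reactant end of the path at ωB97M-V/def2-TZVP//B3LYP-D3(BJ)/def2-SVP in the gas phase. On the height, the blind forecast of 60.0 kcal/mol for the barrier in electronic energy above the minimum at the reactant end of the path at B3LYP-D3(BJ)/def2-SVP in the gas phase lies 7.7 kcal/mol under the calculated value. For its place on the path, the blind forecast that the transition state would be central holds: judged by how far the bond changes have come, the transition state is central.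

Which bonds have moved on the most at that point? C8-C7 is further along than C8-H3 at the transition state, and O9-C7 is further along than C3-H3 at the transition state. At the transition state, C8-C7 is further along than C3-H3, and at the transition state, O9-C7 is further along than C8-H3.

What do the same four bonds show a short way past the transition state? At 76% of the stretch of the path in which the bonds change the electronic energy at B3LYP-D3(BJ)/def2-SVP in the gas phase is 67.4 kcal/mol above the minimum at the reactant end of the path, with C8-H3 at 1.66 Å (bond order 0.25), C8-C7 at 2.61 Å (0.10), C3-H3 at 1.22 Å (0.62), O9-C7 at 2.18 Å (0.21).

The point at 76% of that stretch is not the path's end: its energy stands 56.7 kcal/mol above the minimum at the product end of the path. The calculation gives a 10.7 kcal/mol reaction energy in electronic energy between the minima at the two ends of the path at B3LYP-D3(BJ)/def2-SVP in the gas phase.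

And do the bonds change in turn or all at once? C8-C7 reaches half of its change at 43% of the stretch of the path in which the bonds change, and O9-C7 reaches half of its change at 51% of that stretch. What of the two bonds to H3? C3-H3 reaches half of its change at 81% of that stretch, and C8-H3 reaches half of its change at 83% of that stretch. And how does each ring bond stand beside each bond to H3? Along the path C8-H3 lags behind C8-C7, and along the path C3-H3 lags behind C8-C7. Along the path C8-H3 lags behind O9-C7, and along the path C3-H3 lags behind O9-C7. The blind forecast that C3-H3 would change before C8-H3 along the path does not hold: along the path C3-H3 and C8-H3 change together. The forecast that the path would run in two stages does not hold: along the path the bonds change in one stage.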